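`Cc1noc(CC[C@@H]2C[C:1](=[O:6])c3cc(Cl)cc(Br)c3O2)n1.[RuH:3]1<-2<-3<-4<-5<-6(<-[NH2:5]CC[N]1S(C)(=O)=O)<-[cH]1[c]6(C)[cH]5[c]4(C)[cH]3[c]12C`

Both sides of this step keep the chromane core with its chlorine and bromine, the methyl oxadiazole at the end of its side chain, and the ligand frame on ruthenium. The ketone C1-O6 of the chromanone meets a ruthenium hydride complex, with H3 on Ru3 and H5 on N5: `Cc1noc(CC[C@@H]2C[C:1](=[O:6])c3cc(Cl)cc(Br)c3O2)n1.[RuH:3]1<-2<-3<-4<-5<-6(<-[NH2:5]CC[N]1S(C)(=O)=O)<-[cH]1[c]6(C)[cH]5[c]4(C)[cH]3[c]12C>>Cc1noc(CC[C@@H]2C[C@@H:1]([OH:6])c3cc(Cl)cc(Br)c3O2)n1.[Ru:3]1<-2<-3<-4<-5<-6(<-[cH]7[c]6(C)[cH]2[c]5(C)[cH]4[c]37C)[NH:5]CC[N]1S(C)(=O)=O`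

What happens here is the reduction of a carbonyl group by a ruthenium hydride and the amine bound beside it. As the drawing has it, C1-H3 and O6-H5 form while Ru3-H3 and N5-H5 break. Energies and structures were produced by a neural network potential named OrbMol v2. The ligands of Ru3 at the start include mesitylene and a mesylated ethylenediamine. At the start and at the end the two drawn molecules form one complex.

The forecaster saw the drawing, the kind of step, the method and a note on the starting form, but no number. The forecaster took H3 as the hydridic partner and H5 as the acidic one, and it expected both to act on the carbonyl in a concerted, asynchronous step, with H3 reaching C1 first and H5 staying mostly on N5 until late. It reasoned that the mesyl group on the other nitrogen would make the hydride less eager while stabilising the electron-poor metal amide, and that the electron-rich mesitylene would support the metal and gain a weak attractive contact with the aromatic ring on C1. It judged the ketone only mildly electrophilic, with the ether oxygen donating into the ring and the halogens helping a little. It reasoned that the barrier would be counted from a hydrogen-bonded, bound complex and expected a modest value. It expected a mildly uphill step, as a carbonyl double bond and conjugation are given up and an unsaturated metal amide forms, offset in part by the alcohol staying hydrogen-bonded to N5 and the amide nitrogen donating into the metal. For the saddle point it expected C1-H3 still long and Ru3-H3 stretched only a little from its usual length.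

Here is what the calculation found. The hydride still bridges metal and carbon at the transition state, nearer to carbon, while the proton is on the move. C1-H3 measures 1.22 Å in the transition state, and at the transition state O6-H5 is 1.34 Å. At the saddle point Ru3-H3 stands at 1.93 Å, and N5-H5 reads 1.16 Å in the transition state. O6-C1 is 1.32 Å at the saddle, and at the transition state Ru3-N5 measures 2.09 Å. At the transition state the angle Ru3-H3-C1 comes to 150°, and at the saddle point the angle N5-H5-O6 comes to 167°. In the arrangement computed, the aromatic ring on C1 faces the ring ligand of Ru3. No bond lengths are given for the start and the end, as too few were checked. A stop on the way, at an ion pair in which only the hydride has moved, is not ruled out by this method, and it would mean a second saddle point.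

OrbMol v2 imitates ωB97M-V/def2-TZVPD; a small network taught at this level on like steps corrected its electronic energies. The electronic energies include no zero-point energy, while a hydrogen moves in this step. The scale is gas-phase electronic energy, from the first minimum. The step takes a climb of 18.2 kcal/mol to the saddle point. The start is one located arrangement of the partners, in one conformer, which need not be the lowest. The step ends 6.9 kcal/mol above its start, leaving 11.3 kcal/mol for the reverse step.

Now the verdicts on the forecast. The guess for the barrier, 10.0 kcal/mol, proved 8.2 kcal/mol too low. For the end minus the start the guess stood at 4.0 kcal/mol, 2.9 kcal/mol too low. For C1-H3 in the transition state the guess came to 1.55 Å, 0.33 Å too long, and for Ru3-H3 in the transition structure the guess came to 1.72 Å, 0.21 Å too short.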